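`C[S:5][O:1][CH2:3][C:8]#[C:6]CC#N`

The ring to keep in mind has five reacting atoms, S5, O1, C3, C8 and C6, and the bonds change inside it. The reaction as drawn: `C[S:5][O:1][CH2:3][C:8]#[C:6]CC#N>>C[S@@:5](=[O:1])[C:6](CC#N)=[C:8]=[CH2:3]`. Note to self on the reactant: it is an open chain, with a methyl group on sulfur S5, S5 singly bonded to O1, and O1 on the methylene carbon C3. C3 is attached to C8, one end of the C6-C8 triple bond. The other end, C6, carries a cyanomethyl group, with the cyano group one methylene away from the alkyne. In the reaction, C6-S5 forms and C3-O1 breaks. O1-S5 rises to a double bond, making S5 a sulfoxide sulfur that now bears C6. C8-C3 rises to a double bond and C6-C8 drops from triple to double, which gives an allene running from the methylene end C3 through C8 to C6.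

A card (the numbers of one class's reactions, counted together) of this reaction's class rests on 35 reactions that we have computed ourselves; each is, as drawn, a [2,3]-sigmatropic rearrangement of a propargylic sulfenate to an allenyl sulfoxide; all of them start from a propargylic methanesulfenate with a group on the alkyne's end carbon or the carbon that bears oxygen, or a propargylic sulfenate with a group on the alkyne's end carbon and a CH2 group on sulfur. All energies here are electronic, at ωB97M-V/def2-TZVP//B3LYP-D3(BJ)/def2-SVP in the gas phase, and a barrier is measured from the minimum at the reactant end of the path. The card's barriers have a median of 22.0 kcal/mol; eight of ten lie between 15.6 kcal/mol and 23.9 kcal/mol. As an estimate for a member left out, the median of the others has a mean absolute error of 1.9 kcal/mol; for 74% of the members it lies within two kcal/mol. Without this reaction in the count the card's median, its estimate, is 22.1 kcal/mol. Computed, this reaction's barrier comes to 18.5 kcal/mol. That lies inside the span of the card's middle eight tenths. The estimate came out 3.6 kcal/mol too high, a miss larger than the card's mean error of 1.9 kcal/mol. At the saddle point, for C6-S5 eight of ten of the card's reactions have 2.08 Å to 2.57 Å, the card estimates 2.31 Å, and the calculation gives 2.19 Å; for C3-O1 eight of ten of the card's reactions have 1.77 Å to 1.97 Å, the card estimates 1.93 Å, and the calculation gives 1.84 Å.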